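All the bonds to make and to break stand in this one reaction: `O=[C:1]=[CH:2]F.C[C:3]1=[CH:4]C1>>C[C@:3]12C[C@H:4]1[C@H:2](F)[C:1]2=O`. Two bonds form, C2-C4 and C1-C3. C2-C1 drops to a single bond, and C3-C4 drops to a single bond. No atom leaves, and there is no by-product: everything in the two starting materials ends up in one molecule.

Take the pieces one at a time. On one side is the ketene `O=[C:1]=[CH:2]F`: C1 carries the oxygen and has a double bond to C2, and C2 carries the fluorine and one hydrogen. On the other side is the cyclopropene `C[C:3]1=[CH:4]C1`: C3 carries the methyl group, C4 carries one hydrogen, and a ring methylene is bonded to both of them.

The labels say which end goes where. The carbonyl carbon C1 joins the methyl-bearing C3, and the fluorine-bearing C2 joins C4, the ring carbon with the hydrogen. Each of the four labelled carbons picks up exactly one carbon neighbour. No hydrogen moves: C2 and C4 keep theirs, and the methyl group stays on C3.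

The product is `C[C@:3]12C[C@H:4]1[C@H:2](F)[C:1]2=O`. For a synthetic chemist this is a ring-building reaction. A four-membered ring of C1, C2, C4 and C3 appears, with two of its atoms from each starting material, and the oxygen stays on C1 as a ring ketone. The three-membered ring is there on both sides of the arrow, and the methylene is bonded to C3 and C4 throughout. The four-membered ring and the three-membered ring share the edge between C3 and C4. The product as drawn has three stereocentres, at C2, C3 and C4.

How high is the barrier to closing this ring?

Energies are electronic, at B3LYP-D3(BJ)/def2-SVP; the barrier is counted from the complex of the two partners; each number in a solvent rests on single points at the gas-phase geometries and is set against the gas phase; 0.5 kcal/mol or less counts as about the same. The calculation gives this step a barrier of 9.5 kcal/mol in the gas phase. In the conductor-like model acetonitrile lowers the barrier by 2.9 kcal/mol and toluene lowers it by 1.5 kcal/mol. In SMD acetonitrile lowers the barrier by 2.5 kcal/mol and toluene lowers it by 1.2 kcal/mol. For each solvent the two continuum models, the conductor-like one and SMD, give barriers within 0.5 kcal/mol of each other. The charges are IAO charges. The labelled atoms are the ketene carbons C1 and C2 and the ring carbons C3 and C4, and at them C2-C4 and C1-C3 form, and C2-C1 and C3-C4 each drop to a single bond. The labelled atoms bear 0.31 e less charge, whatever its sign, at the transition state than at the reactant end of the path. In every 100 steps computed alike whose labelled atoms bear over 0.10 e less charge, signs aside, at the transition state, acetonitrile in the conductor-like model lowers the barrier in 31, raises it in 33 and leaves it about the same in 36: this step belongs to the 31 with the lower barrier; in SMD acetonitrile lowers this step's barrier.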